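`COC(=O)[N-:7][N+:8](C)=[CH2:5].CC(=O)[C:6]#[CH:9]`

Notes to self: read the drawing before anything else. On the three-atom partner, N7 bears a formal negative charge and carries a methoxycarbonyl group, attached through its carbonyl carbon. N8, bonded to N7, bears the formal positive charge and carries a methyl group. C5 is a methylene end, double-bonded to N8. On the other partner, C6 and C9 are the two alkyne carbons: C6 carries an acetyl group, and C9 is the terminal carbon with a single hydrogen.

Here is the step as drawn: `COC(=O)[N-:7][N+:8](C)=[CH2:5].CC(=O)[C:6]#[CH:9]>>COC(=O)[N:7]1[N:8](C)[CH2:5][C:6](C(C)=O)=[CH:9]1`

The step drawn here, read from left to right, is a 1,3-dipolar cycloaddition of an azomethine imine to an alkyne.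

Reading the two sides against each other, C5 ends up bonded to C6, and N7 to C9. So C5-C6 forms and N7-C9 forms. The drawn product holds a five-membered ring. Its members are N7, N8, C5, C6 and C9. C5-N8 drops to a single bond. C6-C9 is drawn triple on the left and double on the right. The formal charges on N7 and N8 are gone on the right. The acetyl group stays on C6, now a ring carbon next to C5; the methoxycarbonyl group stays on N7, next to C9, and the methyl group stays on N8. C9 keeps its hydrogen.

Two conventions for what comes next. Unless the sentence names something else, read every energy as electronic energy at B3LYP-D3(BJ)/def2-SVP in the gas phase and every barrier as measured from the complex of the two partners. Also, the charges are IAO charges and the bond orders are of Wiberg's kind, in the IAO basis.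

Where does the transition state lie? The transition state is reached at 30% of the stretch of the path in which the bonds change. The bonds to watch there are C5-C6 and N7-C9. Once 30% of the stretch of the path in which the bonds change lies behind, the electronic energy at B3LYP-D3(BJ)/def2-SVP in the gas phase has come to 6.2 kcal/mol above the complex of the two partners; C5-C6 measures 2.49 Å (bond order 0.19), N7-C9 measures 2.08 Å (0.33).

How high is the barrier? The climb comes out as a barrier that comes to 6.2 kcal/mol above the complex of the two partners, in electronic energy at B3LYP-D3(BJ)/def2-SVP in the gas phase. Beside it stands a barrier that comes to 8.8 kcal/mol above the complex of the two partners, in electronic energy at ωB97M-V/def2-TZVP//B3LYP-D3(BJ)/def2-SVP in the gas phase.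

How far have the two forming bonds come at the transition state? Early or late is judged here by the bond orders: on average the two forming bonds have come 23% of their way at the transition state (early under 40%, late over 60%), which makes it early; the place on the way, in per cent of the stretch, is a second measure. Along the path the bonds change in one stage.

Next stop on the path: C5-C6 and N7-C9 again. Once 76% of the stretch of the path in which the bonds change lies behind, the electronic energy at B3LYP-D3(BJ)/def2-SVP in the gas phase has come to 37.4 kcal/mol below the complex of the two partners; C5-C6 measures 1.70 Å (bond order 0.87), N7-C9 measures 1.50 Å (0.99).

From the point at 76% of that stretch the energy has 28.6 kcal/mol yet to fall to the minimum at the product end of the path. The step carries a -66.0 kcal/mol reaction energy between the minima at the two ends of the path, in electronic energy at B3LYP-D3(BJ)/def2-SVP in the gas phase.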